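Which bonds change between which atoms in the step `COC(=O)C[C@H:6]1O[CH2:7][CH:5]=[CH:4]1>>COC(=O)C[c:6]1o[cH:7][cH:5][cH:4]1.[H][H]`, and what barrier does the calculation give for it? The reactant `COC(=O)C[C@@H:6]1[CH:4]=[CH:5][CH2:7]O1` is a dihydrofuran with a side chain. C6 carries H6, the ring oxygen, the ring carbon C4 and a methylene group, and that methylene group is joined to a methyl ester. The ester group therefore stands one carbon away from C6 and sits on no reacting atom. C7 is the other ring carbon bonded to the oxygen; it carries H7, a second hydrogen that stays in place, and the ring carbon C5. C4 and C5 bear one hydrogen each and are joined by the one carbon-carbon double bond of the ring. The ring oxygen is thus bonded to both carbons that give up a hydrogen, and the double bond lies between the same two carbons along the other path around the ring. The step drawn here, read from left to right, is a loss of dihydrogen from a five-membered ring (a 1,4-elimination across the ring). The C6-H6 bond breaks and the C7-H7 bond breaks. H6-H7 is the new bond, and the two hydrogens depart as `[H][H]`. Within the ring, C4-C5 drops to a single bond, C6-C4 rises to a double bond, and C5-C7 rises to a double bond. The two carbon-oxygen bonds of the ring and the whole side chain stay as drawn. The organic product `COC(=O)C[c:6]1[cH:4][cH:5][cH:7]o1` is a furan: C6, a stereocentre in the reactant, now bears the side chain and no hydrogen, and C7 bears one hydrogen. Both barriers are electronic energies in the gas phase, counted from the reactant at its lowest located minimum, on geometries from B3LYP-D3(BJ)/def2-SVP. From B3LYP/def2-SVP to B3LYP-D3(BJ)/def2-SVP this step's barrier goes from 52.8 kcal/mol to 51.6 kcal/mol: by -1.2 kcal/mol. Among the 149 steps of its class computed alike the median move is -1.5 kcal/mol; between -2.1 kcal/mol and -0.9 kcal/mol lie eight of ten: this step lies inside that span. The barrier at B3LYP/def2-SVP with the class's median added came within 0.6 kcal/mol of the barrier at B3LYP-D3(BJ)/def2-SVP in eight of ten or more of these steps: allow for as much on a next step of the class. Held against this step: the sum, 51.3 kcal/mol, lies 0.3 kcal/mol from the barrier at B3LYP-D3(BJ)/def2-SVP, 51.6 kcal/mol: inside the allowance.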